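The methyl member: `C[N:5]=[N+:2]=[N-:9].COC(=O)OC[C:1]#[CH:8]>>COC(=O)OC[c:1]1[n:5](C)[n:2][n:9][cH:8]1`

The allyl member: `C=CC[N:5]=[N+:2]=[N-:9].COC(=O)OC[C:1]#[CH:8]>>C=CC[n:5]1[n:2][n:9][cH:8][c:1]1COC(=O)OC`

Taken from left to right as drawn, the one reaction is a 1,3-dipolar cycloaddition of an azide to an alkyne and so is the other.

One swap separates the two: the group on N5 is methyl in the methyl member and allyl in the allyl member. Left-hand side of each: two separate molecules. One is the azide, a chain N5, N2, N9 with that group on N5. The other is a terminal alkyne with its triple bond between C1 and C8; C8 carries the hydrogen, and C1 carries a methylene linked through oxygen to a carbonate group. Right-hand side of each: one molecule, built on a five-membered triazole ring. Reading round the ring: N5, N2, N9, C8, C1, and back to N5. Two bonds are new in both members: N5-C1 forms and N9-C8 forms. No pair of atoms bonded on the left is unbonded on the right: the triple bond between C1 and C8 is gone, but those two atoms remain ring neighbours, and N2 and N9 remain joined as well. Now the swapped group. On the left it sits on N5, the azide end, an atom whose bonds change. On the right it sits on that same atom, now a ring nitrogen, next to C1. In the allyl member the carbon attached to N5 is a methylene, and the carbon-carbon double bond lies further off, on neither of the new bonds.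

One definition serves both members: right-hand side less left-hand side, taken between the separate, relaxed molecules of the two sides; only the kind of energy changes; level and medium stay B3LYP-D3(BJ)/def2-SVP and the gas phase; the structures of reactants and products were optimised once, at B3LYP-D3(BJ)/def2-SVP, and their harmonic frequencies come from that level too; a difference of 1.0 kcal/mol or less is too close to call; above that, the lower reaction energy is the more negative or less positive one; the conditions behind a free energy are an ideal gas at 1 atm for each molecule, and 298.15 K; two molecules end as one in both reactions: translation and rotation are given up for vibration, a loss of entropy that the free energy counts and the electronic energy does not.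

Taken in electronic energy, the reaction energy is -79.1 kcal/mol in the methyl member's case and -80.7 kcal/mol in the allyl member's; the two differ by 1.6 kcal/mol, with the allyl member the lower.

For the reaction energy in free energy the calculation returns -59.7 kcal/mol for the methyl member and -60.0 kcal/mol for the allyl member: a difference of 0.3 kcal/mol, too close to call.

The allyl member's reaction energy less the methyl member's equals the energy of an exchange on paper, in which the allyl member's reaction runs forwards and the methyl member's backwards.

On going from electronic energy to free energy the reaction energy of the methyl member shifts by +19.4 kcal/mol, the one of the allyl member by +20.7 kcal/mol; that takes the difference from -1.6 kcal/mol to -0.3 kcal/mol: a change of 1.3 kcal/mol.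

In this class, where 420 pairs of 327 reactions are counted, 0.4 kcal/mol is the median size of a difference's change, 18.2 kcal/mol that of a reaction energy's shift; in eight pairs out of ten the change is 0.8 kcal/mol or less; 264 pairs can be ranked in electronic energy, and in free energy the ranking is unchanged in 225, reversed in none and lost, as too close, in 39; this pair is part of that count.

Looking ahead to the next pair of this class, the difference in electronic energy is kept as the estimate in free energy, with 0.8 kcal/mol either way covering eight cases out of ten; of the 264 ranked pairs the ranking survives in 225; for a single reaction energy the median shift is 18.2 kcal/mol, two times the difference's 0.4 kcal/mol or more; what is measured is the change of the kind of energy, not the error of the harmonic treatment.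

This pair's own difference changes by 1.3 kcal/mol between the two settings, outside the rule's 0.8 kcal/mol; and a ranking is possible in electronic energy (the allyl member lower) but not in free energy.

How often such an estimate holds was counted on some computed cases of the class; for further cases it may hold less often.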